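What sits on the reacting atoms, ahead of any assumption about how they react? The step as drawn is `C/[CH:8]=[CH:4]/Br.CC(C)[C:1](=[O:10])[O:7][OH:6]>>C[C@H:8]1[C@H:4](Br)[O:6]1.CC(C)[C:1]([OH:10])=[O:7]`. On the alkene, C4 carries a bromine and C8 a methyl group. On the other partner, C1 carries an isopropyl group and a doubly bound O10, and it is joined through O7 to O6, the oxygen that holds H6. The drawing demands three new bonds: C8-O6, C4-O6 and H6-O10. Two bonds break: O6-H6 and O6-O7. As drawn, from left to right, this step is an epoxidation of an alkene by a peracid (the Prilezhaev reaction).

What should the substituents do? The forecaster pictured O6 passing to both alkene carbons at once. The forecaster reasoned that the methyl group on C8 would speed the oxygen transfer slightly. It reasoned that the bromine on C4 would draw electron density away and leave the double bond markedly less nucleophilic. The forecaster judged that the net effect would be a raised barrier relative to a simple disubstituted alkene. The forecaster assumed that the branched peracid would be neither specially activated nor deactivated. For the overall balance, the forecaster argued that a weak peroxide bond would give way to two strong carbon-oxygen bonds. It expected the new ring and the lost double bond to trim that gain, and it thought the bromine would change the balance only slightly.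

How high is the barrier, then? A number needs its convention first: what follows is electronic energy at ωB97M-V/def2-TZVP on geometries from B3LYP-D3(BJ)/def2-SVP in the gas phase, with each barrier counted from the separated molecules, wherever nothing else is named. For this saddle point the calculation gives a 27.1 kcal/mol barrier at ωB97M-V/def2-TZVP//B3LYP-D3(BJ)/def2-SVP in the gas phase, in electronic energy, above the separated molecules. The blind forecast of 18.0 kcal/mol for the barrier in electronic energy above the separated molecules at ωB97M-V/def2-TZVP//B3LYP-D3(BJ)/def2-SVP in the gas phase turned out 9.1 kcal/mol too low.

Is that the barrier one should quote? The vibrations have to be asked about, and the first correction brings a 26.8 kcal/mol barrier at ωB97M-V/def2-TZVP//B3LYP-D3(BJ)/def2-SVP in the gas phase, in electronic energy with zero-point energy, above the separated molecules. The next kind of energy brings a 26.8 kcal/mol barrier at ωB97M-V/def2-TZVP//B3LYP-D3(BJ)/def2-SVP in the gas phase, in enthalpy, above the separated molecules. What is the free energy of activation? It is the quantity that enters the rate constant in transition-state theory: the cost of reaching the saddle point with thermal motion counted in. The plain treatment yields a 38.1 kcal/mol barrier at ωB97M-V/def2-TZVP//B3LYP-D3(BJ)/def2-SVP in the gas phase, in free energy (harmonic, 1 atm), above the separated molecules. What of the low modes? The calculation puts there a 39.5 kcal/mol barrier at ωB97M-V/def2-TZVP//B3LYP-D3(BJ)/def2-SVP in the gas phase, in free energy (low modes after Grimme, 1 atm), above the separated molecules. And the standard state? The harmonic treatment then yields a 36.3 kcal/mol barrier at ωB97M-V/def2-TZVP//B3LYP-D3(BJ)/def2-SVP in the gas phase, in free energy (harmonic, 1 M), above the separated molecules. The treatment after Grimme yields a 37.6 kcal/mol barrier at ωB97M-V/def2-TZVP//B3LYP-D3(BJ)/def2-SVP in the gas phase, in free energy (low modes after Grimme, 1 M), above the separated molecules.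

Where does the step lead? The calculation finds a -56.7 kcal/mol reaction energy at B3LYP-D3(BJ)/def2-SVP in the gas phase, in electronic energy, between the minima at the two ends of the path. It also has a -55.9 kcal/mol reaction energy at ωB97M-V/def2-TZVP//B3LYP-D3(BJ)/def2-SVP in the gas phase, in electronic energy, between the minima at the two ends of the path. The two sides show a -50.9 kcal/mol reaction energy at ωB97M-V/def2-TZVP//B3LYP-D3(BJ)/def2-SVP in the gas phase, in electronic energy, between the separate, relaxed molecules of the two sides. The blind forecast of -52.0 kcal/mol for the reaction energy in electronic energy between the separate, relaxed molecules of the two sides at ωB97M-V/def2-TZVP//B3LYP-D3(BJ)/def2-SVP in the gas phase turned out 1.1 kcal/mol too low, which counts as a hit.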